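Start with what you can read off the drawing, the groups on and next to the reacting atoms: `C[C:9](=O)[OH:3].[H]/[N:1]=[C:6](/C)N>>C[C:9](=O)[NH:1][C@:6](C)(N)[OH:3]`. Sorted by what happens to the bonds, this step stands with steps that start from two molecules, from a public data set, recomputed alike, in which likewise a carbon-nitrogen bond forms, a carbon-oxygen bond forms, a carbon-oxygen bond breaks and a carbon-nitrogen double bond becomes a single bond. In the steps of one class the same bonds change and the same ones share an atom; the members have at most 10 non-hydrogen atoms.

What do you have in front of you? The two molecules on the left are acetic acid and acetamidine. In acetic acid, C9 is the carbonyl carbon: it carries a methyl group and a carbonyl oxygen, and its hydroxyl oxygen is O3, with one hydrogen on it. In acetamidine, C6 carries a methyl group and an amino group and is double-bonded to N1, which bears one hydrogen. Which bonds change? C9-N1 forms, joining the amidine nitrogen to the acid's carbonyl carbon. O3-C6 forms, joining the hydroxyl oxygen to the amidine carbon. C9-O3 breaks, and C6-N1 drops to a single bond. What do the reacting atoms make at the saddle point? There, C9, N1, C6 and O3 form a ring of four atoms. And what is new in the product? C9 now bears N1 in place of O3, which gives an amide group, and C6 is a stereocentre bearing a methyl group, an amino group, the hydroxyl group of O3 and N1.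

Geometries from B3LYP-D3(BJ)/def2-SVP; on them electronic energies in the gas phase, barriers from the separated molecules. From B3LYP-D3(BJ)/def2-SVP to ωB97M-V/def2-TZVP this step's barrier goes from 36.1 kcal/mol to 39.7 kcal/mol: by +3.6 kcal/mol. In its class, 70 steps computed alike, the same change comes to +4.3 kcal/mol in the median and to between +2.3 kcal/mol and +7.9 kcal/mol in eight of ten: this step lies inside that span. In eight of ten or more of these steps the class's median, added to the barrier at B3LYP-D3(BJ)/def2-SVP, gave the barrier at ωB97M-V/def2-TZVP to within 3.6 kcal/mol: on a next step of the class computed alike allow for that much. Left as it stands, this step's 36.1 kcal/mol at B3LYP-D3(BJ)/def2-SVP lies 3.6 kcal/mol from its barrier at ωB97M-V/def2-TZVP; with the median added the sum reads 40.4 kcal/mol and misses by 0.7 kcal/mol: within the allowance. This step is one of the 70 steps counted.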